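Which bonds change in the step `[CH:3]#[N+:8][O-:1].C=CCOC(=O)[CH:5]=[CH2:2]>>C=CCOC(=O)[C@@H:5]1[O:1][N:8]=[CH:3][CH2:2]1`, and how high is its barrier?

The reactant on the left is a chain of carbon, nitrogen and oxygen. C3 carries one hydrogen and a triple bond to N8, N8 carries a formal positive charge, and O1, bound to N8 alone, carries a formal negative charge. That hydrogen is the only substituent on the chain. The other reactant is an ester whose acid part ends in the double bond C2-C5. C2 is a methylene end with two hydrogens, and C5 bears one hydrogen and, directly, the carbonyl carbon of the ester group. The ester oxygen carries an allyl group, whose terminal double bond holds no label and stands unchanged on both sides of the arrow.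

Each end of the chain must meet one end of the double bond, and the product as drawn shows the pairing: C3 joins C2, and O1 joins C5. The new bonds C3-C2 and O1-C5 both form in the same step. C3-N8 drops to a double bond, and C2-C5 drops to a single bond. Both formal charges are gone in the product, where N8 is doubly bound to C3 and singly bound to O1. The product's ring has five atoms, running C5, O1, N8, C3, C2, and its one double bond is C3-N8. C5 now bears four different groups: hydrogen, the ester group, O1 and C2. At the transition state the ester's carbonyl group is s-cis to the double bond C2-C5, and the reacting atoms form a ring of five atoms.

No structure was relaxed in a solvent: each number there rests on single points at the gas-phase geometries and is set against the gas phase; energies are electronic, at B3LYP-D3(BJ)/def2-SVP, the barrier counted from the complex of the two partners; 0.5 kcal/mol or less counts as about the same. For this step the calculation finds a barrier of 12.2 kcal/mol in the gas phase. In the conductor-like model acetonitrile lowers the barrier by 0.2 kcal/mol and toluene lowers it by 0.1 kcal/mol: both count as about the same as in the gas phase. The allyl group stays outside the ring of the product. In SMD acetonitrile lowers the barrier by 0.6 kcal/mol and toluene lowers it by 0.3 kcal/mol: the second counts as about the same as in the gas phase. The conductor-like model and SMD lie within 0.5 kcal/mol of each other in the barrier, for each solvent. Charges are IAO charges. The labelled atoms are C3, N8 and O1 of the carbon-nitrogen-oxygen chain and C2 and C5 of the ester's double bond; at them C3-C2 and O1-C5 form, C3-N8 drops to a double bond, and C2-C5 drops to a single bond. Signs aside, the labelled atoms bear 0.20 e less charge at the transition state than at the reactant end of the path. Take 100 steps computed alike whose labelled atoms bear over 0.10 e less charge, signs aside, at the transition state: acetonitrile in the conductor-like model lowers the barrier in 31 of them, leaves it about the same in 36 and raises it in 33; this step is among the 36 with about the same barrier; in SMD acetonitrile lowers this step's barrier.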